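`CO[C:5]1=[CH:6][C@@:3]2(C(F)(F)F)[C:11](=O)[O:7][C@@H:2]1[CH:8]=[CH:4]2>>O=[C:11]=[O:7].CO[c:5]1[cH:2][cH:8][cH:4][c:3](C(F)(F)F)[cH:6]1`

`CO[C@@:3]12[CH:4]=[CH:8][C@@H:2]([O:7][C:11]1=O)[C:5](OC)=[CH:6]2>>CO[c:3]1[cH:4][cH:8][cH:2][c:5](OC)[cH:6]1.O=[C:11]=[O:7]`

The pair shown is made of two reactions of a single class: each time, from left to right as drawn, a retro-Diels-Alder loss of carbon dioxide from the bicyclic adduct of a 2-pyrone and an alkyne.

Both reactions share one skeleton and one outcome. In the trifluoromethyl member and in the methoxy member alike, the left-hand side is a single bicyclic lactone: two bridgehead atoms, C2 and C3, are linked by three bridges, namely C4 and C8 joined by a double bond, C5 and C6 joined by a double bond, and the ester unit of C11 and O7, in which C11 carries a carbonyl oxygen. C5 bears a methoxy group in both members. The right-hand side holds two separate molecules: carbon dioxide, made of C11, O7 and the carbonyl oxygen, and a benzene ring of C2, C3, C4, C5, C6 and C8. Two bonds break, C3-C11 and C2-O7, and no bond joins a new pair of atoms. O7-C11 rises to a double bond. Within the six-membered ring, C3-C4, C3-C6, C8-C2 and C2-C5 gain double-bond character, and C4-C8 and C6-C5, drawn double on the left, become ring bonds of the benzene ring. The one group that is changed stands on C3: trifluoromethyl in the trifluoromethyl member, methoxy in the methoxy member. On the left-hand side C3 is a bridgehead, and the group sits on an atom whose bond to C11 breaks. On the right-hand side the group sits on C3 as a ring carbon, with C6 between C3 and C5.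

Reaction energies are ranked with their signs, the more negative being the lower, and not ranked at 1.0 kcal/mol or less apart; one definition serves both members: right-hand side less left-hand side, taken between the separate, relaxed molecules of the two sides; only the medium changes; the reaction energies stay electronic and at B3LYP-D3(BJ)/def2-SVP; structures are not part of the comparison: reactants and products are the gas-phase ones in both media. The trifluoromethyl member has a reaction energy of -48.5 kcal/mol in the gas phase, the methoxy member one of -52.4 kcal/mol, so that the methoxy member lies 3.9 kcal/mol lower. Taken in a conductor-like polarizable continuum model of toluene, the reaction energy is -47.1 kcal/mol in the trifluoromethyl member's case and -51.5 kcal/mol in the methoxy member's; the difference comes to 4.4 kcal/mol, and the lower value belongs to the methoxy member. The difference, the methoxy member's reaction energy less the trifluoromethyl member's, is what a formal exchange would cost or give: the methoxy member's reaction forwards together with the trifluoromethyl member's backwards. Putting the conductor-like model of toluene in place of the gas phase shifts the trifluoromethyl member's reaction energy by +1.4 kcal/mol and the methoxy member's by +0.9 kcal/mol; that takes the difference from -3.9 kcal/mol to -4.4 kcal/mol: a change of 0.5 kcal/mol. For 329 counted pairs from 247 reactions of the class, the median shift of a reaction energy is 1.6 kcal/mol in size, the median change of a difference 0.1 kcal/mol; eight in ten differences change by 0.3 kcal/mol or less; a lower member is named in the gas phase in 250 pairs; in the conductor-like model of toluene that member stays lower in 242, gives way in none, and the call is too close in 8; this pair was itself counted for the class. Given a further pair from this class, carry the difference in the gas phase over unchanged; eight times out of ten the difference in the conductor-like model of toluene lies within 0.3 kcal/mol of that; the ranking is kept in 242 of 250 ranked pairs; single reaction energies are shifted at least twice as much, 1.6 kcal/mol against 0.1 kcal/mol in the median; the accuracy of the continuum model is not what these counts test. Held against that rule, this pair's difference changes by 0.5 kcal/mol, outside the rule's 0.3 kcal/mol; in the gas phase as in the conductor-like model of toluene, the lower reaction energy belongs to the methoxy member.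

How often such an estimate holds was counted on some computed cases of the class; for further cases it may hold less often.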